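One pair of starting molecules, two ways to add. The alkyne `C#CCC1OCCO1` carries a five-membered ring with two oxygens, joined through a methylene carbon to the triple bond. The partner `CSO` has a methyl group on sulfur and a hydrogen on oxygen. With labels they read `C1COC(C[C:7]#[CH:8])O1` and `C[S:9][OH:5]`. C7 is the inner alkyne carbon, bonded to the methylene chain, and C8 is the terminal one, which carries just one hydrogen.

Both paths use the same atoms of the partner. What differs is which alkyne carbon takes S9 and which takes H5. One path is drawn as `C1COC(C[C:7]#[CH:8])O1.C[S:9][OH:5]>>C[S@@:9](/[CH:8]=[CH:7]/CC1OCCO1)=[O:5]`: C8-S9 and C7-H5 form, and O5-H5 breaks. The other is drawn as `C1COC(C[C:7]#[CH:8])O1.C[S:9][OH:5]>>C[S@:9]([C:7](CC1OCCO1)=[CH2:8])=[O:5]`: C7-S9 and C8-H5 form, and O5-H5 breaks here too. In `C[S@:9](=[O:5])/[CH:8]=[CH:7]/CC1OCCO1`, C8 bears S9 and C7 bears the chain, on opposite ends of the double bond. In `[CH2:8]=[C:7](CC1OCCO1)[S@@:9](C)=[O:5]`, C7 bears S9 as well as the chain, and C8 ends as a terminal methylene with two hydrogens. In each product the triple bond C7-C8 is drawn as a double bond, and S9 carries O5 as a double bond.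

This leaves three questions open. How far have the new bonds come at each transition state? How high is each barrier? And what sets the two transition states apart?

By bond order is meant the Wiberg bond order in the IAO basis, at B3LYP-D3(BJ)/def2-SVP. Take the path that brings S9 to C8. There, C8-S9 has covered 46% of the way to its product bond order at the transition state of the sulfur at less substituted carbon path, and C7-H5 has covered 39% of the way to its product bond order.

The path that brings S9 to C7 meets the same question. Here, C7-S9 has covered 45% of the way to its product bond order at the transition state of the sulfur at more substituted carbon path, and C8-H5 has covered 35% of the way to its product bond order.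

How high are the two barriers? What follows is electronic energy at ωB97M-V/def2-TZVP on geometries from B3LYP-D3(BJ)/def2-SVP in the gas phase, with each barrier counted from the separated molecules, wherever nothing else is named. Going from one path to the other, from the sulfur at more substituted carbon path to the sulfur at less substituted carbon path the barrier in electronic energy above the separated molecules at ωB97M-V/def2-TZVP//B3LYP-D3(BJ)/def2-SVP in the gas phase goes up by 2.2 kcal/mol, from 11.7 kcal/mol to 13.9 kcal/mol. On these barriers, the sulfur at more substituted carbon path is favoured over the sulfur at less substituted carbon path, of the paths computed.

What sets the two saddle points apart? Placed side by side in their bond changes, the two paths are about the same in the mean share of their change in bond order that the three forming and breaking bonds have made, the share of its change in bond order that O5-H5 has made and the synchronicity, all at the transition state.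

How do the two bonds at H5 stand to each other on each path? In the calculation, at the transition state of the sulfur at less substituted carbon path, O5-H5 and C7-H5 are about equally far along. For the other path, O5-H5 and C8-H5 are about equally far along at the transition state of the sulfur at more substituted carbon path.

Now the two products, each taken as a relaxed molecule. Computed for the pair, the reaction energy in electronic energy between the separate, relaxed molecules of the two sides at ωB97M-V/def2-TZVP//B3LYP-D3(BJ)/def2-SVP in the gas phase on the sulfur at more substituted carbon path, -32.7 kcal/mol, is lower than that on the sulfur at less substituted carbon path, -31.4 kcal/mol.

A further reading of the two barriers remains: the barrier in electronic energy above the separated molecules at B3LYP-D3(BJ)/def2-SVP in the gas phase on the sulfur at more substituted carbon path, 4.9 kcal/mol, is lower than that on the sulfur at less substituted carbon path, 6.9 kcal/mol.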